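`FC(F)[CH2:5][C:7][Cl:4]`

This case starts from a small molecule, and its drawing repays a careful inventory. The reacting carbons are C5 and C7. C7 bears only two substituents as drawn: the chlorine Cl4 and its neighbour C5. It carries no hydrogen. C5 bears four: C7, the hydrogen H5, a second hydrogen that goes unlabelled, and a difluoromethyl group. The two fluorine atoms stand on the carbon next to C5, and the chlorine stands directly on C7. Read along the chain, the skeleton runs from the difluoromethyl carbon through C5 to C7 and ends at Cl4.

The step as drawn is `FC(F)[CH2:5][C:7][Cl:4]>>FC(F)/[CH:5]=[CH:7]\[Cl:4]`. The step drawn here, read from left to right, is a 1,2-shift of hydrogen in a singlet carbene.

H5 stands on C5 on the left and on C7 on the right. In the drawing H5-C7 forms and H5-C5 breaks, one bond of each kind. C5-C7 rises to a double bond. On the right, C7 carries Cl4 and the former H5, and C5 carries the unnamed hydrogen and the difluoromethyl group. Neither Cl4 nor the difluoromethyl group changes its carbon. The bonds to follow along the path are H5-C5 and H5-C7, which share the atom H5. The drawing gives the connectivity at both ends; heights and distances along the way come from the calculation.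

As a convention, the level is B3LYP-D3(BJ)/def2-SVP in the gas phase and the energies are given in electronic energy, unless something else is named; a barrier is counted from the minimum at the reactant end of the path. For the bonds, the bond orders are of Wiberg's kind, in the IAO basis.

Look at H5 and its two carbon neighbours, C5 and C7: at 25% of the stretch of the path in which the bonds change the electronic energy at B3LYP-D3(BJ)/def2-SVP in the gas phase is 6.8 kcal/mol above the minimum at the reactant end of the path, with H5-C7 at 1.66 Å (bond order 0.15), H5-C5 at 1.15 Å (0.76).

Where does the transition state lie? The transition state lies at 54% of the stretch of the path in which the bonds change. How high does the path stand there? The calculation finds a 13.7 kcal/mol barrier in electronic energy above the minimum at the reactant end of the path at B3LYP-D3(BJ)/def2-SVP in the gas phase, beside a 13.6 kcal/mol barrier in electronic energy above the minimum at the reactant end of the path at ωB97M-V/def2-TZVP//B3LYP-D3(BJ)/def2-SVP in the gas phase. How far have the bond changes come there? Judged by how far the bond changes have come at the transition state, 45% on average (under 40% early, over 60% late), the transition state is central; the per cent of the stretch says where it lies on the way, which is another measure. The path runs in one stage.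

Turn again to H5-C7 and H5-C5: at 95% of the stretch of the path in which the bonds change the electronic energy at B3LYP-D3(BJ)/def2-SVP in the gas phase is 13.5 kcal/mol below the minimum at the reactant end of the path, with H5-C7 at 1.14 Å (bond order 0.87), H5-C5 at 1.71 Å (0.06). The point at 95% of that stretch is not the path's end: its energy stands 47.4 kcal/mol above the minimum at the product end of the path. For the whole step the calculation gives a -60.9 kcal/mol reaction energy in electronic energy between the minima at the two ends of the path at B3LYP-D3(BJ)/def2-SVP in the gas phase.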